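`C[Si](C)(C)O[C:1]1=[CH:5][CH2:6][N:9]=[N:4][C@H:8]1C>>C[Si](C)(C)O/[C:1](=[CH:8]\C)[CH:5]=[CH2:6].[N:4]#[N:9]`

`C[C@@H:8]1[N:4]=[N:9][CH2:6][CH:5]=[C:1]1Cl>>C/[CH:8]=[C:1](\Cl)[CH:5]=[CH2:6].[N:4]#[N:9]`

The two reactions shown share their class: either one, taken from left to right as drawn, is a retro-Diels-Alder loss of dinitrogen from a 3,6-dihydropyridazine to a diene.

One group separates the two structures: the trimethylsiloxy member carries a trimethylsiloxy group on C1, and the chloro member carries a chloro group there. The left-hand side of each reaction is a single molecule, a six-membered ring with a nitrogen-nitrogen double bond, a carbon-carbon double bond and a methyl group. The right-hand side is two molecules, dinitrogen and an open-chain diene. The atom labels are the same in both members, and the bond changes are too.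

The ring opens at two places: C8-N4 breaks and C6-N9 breaks. N9-N4 rises to a triple bond in the dinitrogen. In the carbon chain, C8-C1 rises to a double bond, C5-C6 rises to a double bond, and C1-C5 drops to a single bond.

On the left-hand side the group stands on C1, an atom in two of these changing bonds, and next to C8, a carbon that loses its bond to nitrogen. C6, the carbon of the other breaking bond, lies two bonds from C1. On the right-hand side the group stands on the same C1, now an inner carbon of the diene, between C8 and C5.

Only the medium changes; the reaction energies stay electronic and at B3LYP-D3(BJ)/def2-SVP; a difference of 1.0 kcal/mol or less is too close to call; above that, the lower reaction energy is the more negative or less positive one; the same structures, those optimised in the gas phase, are used in both media; a reaction energy is, for both members, the difference between the separate, relaxed molecules of the two sides, left-hand side subtracted from right-hand side. For the reaction energy in the gas phase the calculation returns -32.0 kcal/mol for the trimethylsiloxy member and -33.9 kcal/mol for the chloro member; the chloro member's reaction energy is the lower of the two, by 1.9 kcal/mol. The trimethylsiloxy member has a reaction energy of -28.8 kcal/mol in a conductor-like polarizable continuum model of acetonitrile, the chloro member one of -30.9 kcal/mol, so that the chloro member lies 2.1 kcal/mol lower. The chloro member's reaction energy less the trimethylsiloxy member's equals the energy of an exchange on paper, in which the chloro member's reaction runs forwards and the trimethylsiloxy member's backwards. Between the gas phase and the conductor-like model of acetonitrile the shifts in reaction energy are +3.2 kcal/mol for the trimethylsiloxy member, +3.0 kcal/mol for the chloro member; the difference between the two changes by 0.2 kcal/mol, from -1.9 kcal/mol to -2.1 kcal/mol. From 253 reactions of this class 315 pairs were formed and counted: 0.4 kcal/mol is the median size of a difference's change, 3.2 kcal/mol that of a reaction energy's shift; in eight pairs out of ten the change is 0.8 kcal/mol or less; for the 240 pairs that can be ranked in the gas phase, the ranking in the conductor-like model of acetonitrile is the same in 221, reversed in 1 and too close to call in 18; this pair was itself counted. Given a further pair from this class, take the difference as it stands in the gas phase and use that value in the conductor-like model of acetonitrile: eight pairs out of ten stay within 0.8 kcal/mol; the ranking is kept in 221 of 240 ranked pairs; for a single reaction energy the median shift is 3.2 kcal/mol, two times the difference's 0.4 kcal/mol or more; the 0.8 kcal/mol reflects how the differences scatter, not how accurate the continuum model is. This pair's own difference changes by 0.2 kcal/mol between the two settings, within the rule's 0.8 kcal/mol; and the chloro member keeps the lower reaction energy from the gas phase to the conductor-like model of acetonitrile.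

How often such an estimate holds was counted on some computed cases of the class; for further cases it may hold less often.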